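`CO[c:6]1[cH:7][cH:3]c(=O)o[cH:4]1.CO[C:8]#[C:9]C>>CO[C:6]1=[CH:7][C@@H:3]2C(=O)O[C@H:4]1[C:9](C)=[C:8]2OC`

`CO[c:6]1[cH:7][cH:3]c(=O)o[cH:4]1.C[C:9]#[C:8]C(F)(F)F>>CO[C:6]1=[CH:7][C@H:3]2C(=O)O[C@@H:4]1[C:9](C)=[C:8]2C(F)(F)F`

Each of the two reactions drawn here, read from left to right, is a Diels-Alder reaction of a 2-pyrone with an alkyne.

Both the methoxy member and the trifluoromethyl member start from one and the same pyrone. It is a six-membered ring holding one oxygen atom, with a carbonyl group on a carbon beside that oxygen. Going round the ring, C4 stands next to the ring oxygen, C3 stands next to the carbonyl carbon, and C6 and C7 lie between them. A methoxy group sits on C6 of the pyrone in both members. The other partner in each case is an alkyne, with C8 triple-bonded to C9 and a methyl group on C9.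

Two bonds form: C3-C8 and C4-C9. No bond breaks as drawn. C3-C7 drops to a single bond, as does C6-C4, and C7-C6 rises to a double bond. C8-C9 goes from a triple bond to a double bond.

The one group that changes is the group on C8: a methoxy group in the methoxy member, a trifluoromethyl group in the trifluoromethyl member. It sits directly on a reacting atom, C8, one end of the new bond C3-C8.

Each product is a bridged cyclic ester. C3 and C4 are the bridgeheads, joined by three two-atom bridges: the ester link, the pair C6 and C7, and the pair C8 and C9. Both of these carbon pairs carry a double bond.

All barriers here are electronic energies from one level, B3LYP-D3(BJ)/def2-SVP; a barrier means, for both members, the height above the separated molecules; no lower barrier is named where the two lie within 1.0 kcal/mol; the energies in both media rest on the geometries optimised in the gas phase.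

In the gas phase one finds a barrier of 18.3 kcal/mol for the methoxy member and of 15.7 kcal/mol for the trifluoromethyl member: the trifluoromethyl member has the lower one, by 2.6 kcal/mol.

In a conductor-like polarizable continuum model of toluene the calculation gives 18.8 kcal/mol for the methoxy member and 15.9 kcal/mol for the trifluoromethyl member, a gap of 2.9 kcal/mol with the trifluoromethyl member as the lower.

With the change of medium the methoxy member's barrier moves by +0.5 kcal/mol and the trifluoromethyl member's by +0.2 kcal/mol; the gap between the two, counted as the trifluoromethyl member's barrier less the methoxy member's, changes from -2.6 kcal/mol to -2.9 kcal/mol, by 0.3 kcal/mol.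

Over 533 counted pairs, made of 315 reactions of this class, the median size of a barrier's move is 0.7 kcal/mol, that of a gap's move 0.2 kcal/mol; 0.5 kcal/mol or less holds for eight of ten gaps; of the 344 pairs whose gap is called in the gas phase, the order is kept in the conductor-like model of toluene by 320, turned round by none and too close to call for 24; this pair is one of those counted.

With a further pair of the class in view, what the gap is in the gas phase serves as the estimate in the conductor-like model of toluene, and 0.5 kcal/mol is what eight of ten keep within; a single barrier is another matter: its median move, 0.7 kcal/mol, is at least twice the gap's, 0.2 kcal/mol; how true the continuum model is lies outside these numbers.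

This pair's own move of the gap, 0.3 kcal/mol, lies within the 0.5 kcal/mol of eight in ten; and the order stands: the lower barrier is the trifluoromethyl member's in the gas phase and in the conductor-like model of toluene.

How often such an estimate holds was counted on some computed cases of the class; for further cases it may hold less often.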